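The 2-pyridyl member: `[CH3:3][OH:9].CC(C)(c1ccccn1)[CH:5]=[O:2]>>[CH2:3]=[O:9].CC(C)(c1ccccn1)[CH2:5][OH:2]`. The 3-fluorophenyl member: `[CH3:3][OH:9].CC(C)(c1cccc(F)c1)[CH:5]=[O:2]>>[CH2:3]=[O:9].CC(C)(c1cccc(F)c1)[CH2:5][OH:2]`.

Each of the two reactions drawn here, read from left to right, is an uncatalysed transfer of two hydrogens from an alcohol to a carbonyl group.

Methanol and the reacting atoms are the same in both reactions, and so are the labels. In methanol, C3 is the methyl carbon, carrying H3 among its three hydrogens, and O9 is the hydroxyl oxygen, carrying H9. The other reactant is an aldehyde, in which C5 is the carbonyl carbon, doubly bonded to O2. Two bonds form and two break. The H3-C3 bond breaks and the H3-C5 bond forms; the O9-H9 bond breaks and the H9-O2 bond forms. C3-O9 rises to a double bond, and C5-O2 drops to a single bond. C5 is attached to a quaternary carbon that bears two methyl groups and one aromatic ring. That ring is the one group that is changed: the 2-pyridyl member has a pyridine ring, joined through the ring carbon next to nitrogen, and the 3-fluorophenyl member has a benzene ring with fluorine meta to the point of attachment. The ring stands on the quaternary carbon, next to reacting atom C5, and holds no reacting atom itself. Each member gives formaldehyde and a primary alcohol, in which C5 carries the former H3 and O2 carries the former H9.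

No structure is optimised anew for either level: the geometries are those of B3LYP-D3(BJ)/def2-SVP; the barriers are given in electronic energy, in the gas phase; the zero of both barriers is the separated molecules; a gap is called only where it is larger than 1.0 kcal/mol. At B3LYP-D3(BJ)/def2-SVP, the 2-pyridyl member has a barrier of 19.7 kcal/mol and the 3-fluorophenyl member one of 21.6 kcal/mol; between the two lies a gap of 1.9 kcal/mol, the 2-pyridyl member being the lower. At B3LYP-D3(BJ)/def2-TZVP the calculation gives 25.5 kcal/mol for the 2-pyridyl member and 27.2 kcal/mol for the 3-fluorophenyl member: the two lie 1.7 kcal/mol apart, and the 2-pyridyl member has the lower barrier. The change from B3LYP-D3(BJ)/def2-SVP to B3LYP-D3(BJ)/def2-TZVP moves the 2-pyridyl member's barrier by +5.8 kcal/mol and the 3-fluorophenyl member's by +5.6 kcal/mol; taken as the 3-fluorophenyl member's barrier less the 2-pyridyl member's, the gap is +1.9 kcal/mol at B3LYP-D3(BJ)/def2-SVP and +1.7 kcal/mol at B3LYP-D3(BJ)/def2-TZVP, a move of 0.2 kcal/mol. Among 250 counted pairs that 226 reactions of the class form, barriers move by 5.5 kcal/mol in the median, gaps by 0.4 kcal/mol, each taken without its sign; in eight of ten pairs the gap moves by 0.8 kcal/mol at most; where the gap is called at B3LYP-D3(BJ)/def2-SVP, in 136 pairs, the order holds at B3LYP-D3(BJ)/def2-TZVP in 104, turns in none and is too close to call in 32; this pair is among those counted. For a further pair of this class, the gap at B3LYP-D3(BJ)/def2-SVP stands for the gap at B3LYP-D3(BJ)/def2-TZVP, give or take 0.8 kcal/mol in eight cases of ten; a barrier by itself moves by 5.5 kcal/mol in the median, at least twice as far as a gap (0.4 kcal/mol); none of these numbers says how accurate either level is. This pair's gap moves by 0.2 kcal/mol, within the allowance of 0.8 kcal/mol; the 2-pyridyl member has the lower barrier at B3LYP-D3(BJ)/def2-SVP and at B3LYP-D3(BJ)/def2-TZVP alike: the order holds.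

How often such an estimate holds was counted on some computed cases of the class; for further cases it may hold less often.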